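Let me look at what is drawn. I have two molecules, the nitrile ylide `[CH:3]#[N+:2][CH2-:5]` and the enone `CCC(=O)/[CH:6]=[CH:1]/C`. In the ylide, C3 carries one hydrogen and is triple-bonded to N2, which bears the positive charge. C5 is a methylene end joined to N2, and it bears the negative charge. The two open ends of this molecule are C3 and C5. In the enone, C6 and C1 share a trans double bond, and each of them carries one hydrogen. C6 carries the propanoyl group, with its carbonyl group directly attached. C1 carries a methyl group.

Now I pair the ends. Two bonds must form, and there are two ways to lay the ylide across the double bond. I write down path 2: `[CH:3]#[N+:2][CH2-:5].CCC(=O)/[CH:6]=[CH:1]/C>>CCC(=O)[C@@H:6]1[CH:3]=[N:2][CH2:5][C@H:1]1C`. Here C3-C6 forms and C5-C1 forms. I write down path 1: `[CH:3]#[N+:2][CH2-:5].CCC(=O)/[CH:6]=[CH:1]/C>>CCC(=O)[C@@H:6]1[CH2:5][N:2]=[CH:3][C@H:1]1C`. Here C3-C1 forms and C5-C6 forms. On either path the double bond between C6 and C1 drops to a single bond. Either product is a five-membered ring with one carbon-nitrogen double bond. In the ring of path 2, the carbon with the propanoyl group sits next to C3. In the ring of path 1, it sits next to C5. The carbonyl group is drawn alike on both sides.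

Which pairing should come with the lower barrier? The forecaster reasoned that C5 was the nucleophilic end of the dipole, probably mistakenly, since in a simple nitrile ylide that end is usually the nitrile carbon, here C3. It reasoned that the carbonyl group would pull electron density through the double bond and leave the empty frontier orbital mainly on C1. From these premises it judged that the best match would pair C5 with C1 and C3 with C6. That pairing would be path 2. The forecaster thought that path 1 would force the methylene onto C6, with a smaller coefficient there. The forecaster expected that path 2 would have the lower barrier, and it guessed a size for the gap.

The level is ωB97M-V/def2-TZVP//B3LYP-D3(BJ)/def2-SVP in the gas phase, the energies are given in electronic energy and a barrier is counted from the separated molecules, unless something else is named. The blind forecast that path 2 would have the lower barrier does not hold: the barrier in electronic energy above the separated molecules at ωB97M-V/def2-TZVP//B3LYP-D3(BJ)/def2-SVP in the gas phase on path 1, 2.1 kcal/mol, is lower than that on path 2, 3.6 kcal/mol. On the size of the gap, the blind forecast of 4.0 kcal/mol for the gap by which path 2 would lie below the other, both barriers taken in electronic energy above the separated molecules at ωB97M-V/def2-TZVP//B3LYP-D3(BJ)/def2-SVP in the gas phase, came out 5.5 kcal/mol too large. I write the result down plainly: path 1 is favoured over path 2, of the paths computed, and the barrier in electronic energy above the separated molecules at ωB97M-V/def2-TZVP//B3LYP-D3(BJ)/def2-SVP in the gas phase of path 1 lies 1.5 kcal/mol below that of path 2.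

Next I go to the transition states themselves. In both, the carbonyl group of the enone is s-cis to the reacting double bond between C6 and C1. By bond order is meant the Wiberg bond order in the IAO basis, by charge the IAO charge, at B3LYP-D3(BJ)/def2-SVP. The transition state is early in both paths. How far have the new bonds come? I take path 2 now: C3-C6 has made 19% of its change in bond order at the transition state of path 2, and C5-C1 has made 29% of its change in bond order. I do the same for path 1: C3-C1 has made 29% of its change in bond order at the transition state of path 1, and C5-C6 has made 15% of its change in bond order.

Now the charges, one atom at a time. I begin with the two ends of the ylide. The charge on C3 at the transition state of path 1, -0.08 e, is more positive than that at the transition state of path 2, -0.11 e. The charge on C5 at the transition state of path 2, -0.21 e, and that at the transition state of path 1, -0.23 e, are about the same. The two carbons of the enone remain. Path 2 shows -0.21 e on C6 at the transition state of path 2 and -0.11 e on C1. Path 1 shows -0.26 e on C6 at the transition state of path 1 and -0.07 e on C1.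

What about the two rings at the end of each path? Path 2 comes to a reaction energy on path 2 of -72.7 kcal/mol in electronic energy between the separate, relaxed molecules of the two sides at ωB97M-V/def2-TZVP//B3LYP-D3(BJ)/def2-SVP in the gas phase. Path 1 comes to a reaction energy on path 1 of -73.7 kcal/mol in electronic energy between the separate, relaxed molecules of the two sides at ωB97M-V/def2-TZVP//B3LYP-D3(BJ)/def2-SVP in the gas phase.

I take one more look at the barriers. The barrier in electronic energy above the separated molecules at B3LYP-D3(BJ)/def2-SVP in the gas phase on path 2, 0.9 kcal/mol, is higher than that on path 1, -0.7 kcal/mol.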